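The forecaster's opening thought on seeing `C[N+:5](=[CH2:9])[N-:2]C(=O)C(F)(F)F.CCOC(=O)[C:1]#[CH:6]>>CCOC(=O)[C:1]1=[CH:6][CH2:9][N:5](C)[N:2]1C(=O)C(F)(F)F` concerned the two ends of the dipole, C9 and N2, with N5 between them. As drawn, from left to right, this step is a 1,3-dipolar cycloaddition of an azomethine imine to an alkyne. Partner A is `[CH2:9]=[N+:5](C)[N-:2]C(=O)C(F)(F)F`, which bears N2, N5 and C9, and partner B is `[CH:6]#[C:1]C(=O)OCC`, which bears C1 and C6. Two bonds form, C9-C6 and N2-C1. C9-N5 drops to a single bond. The product as drawn holds a five-membered ring. The double bond of that ring lies between C1 and C6. The ester group stands on C1, the trifluoroacetyl group on N2 and the methyl group on N5.

The forecaster mistook C9 for partner A's nucleophilic end, which in an azomethine imine is the terminal nitrogen, here N2. It reasoned that the trifluoroacetyl group would pull electron density away from N2 and dampen the nucleophilicity of that nitrogen. The forecaster expected the ester group to make C6 the electrophilic site of partner B, since attack there would put the developing negative charge into conjugation with the carbonyl. The forecaster concluded that C9 should reach for C6 first and that N2 should trail on its way to C1. The forecaster expected a clearly shorter distance for C9-C6 than for N2-C1 at the transition state. For the barrier, the forecaster judged that the reactive dipole and the activated alkyne should make the step easier. It argued that the trifluoroacetyl group should stabilize the dipole and raise the price of disrupting its delocalization. It reasoned that tightening the complex into a cyclic transition state should also cost free energy through lost motion. The forecaster judged that these opposing terms should be balanced in a single estimate of the barrier. The forecaster reasoned that bond formation would be incomplete at both ends, with one bond much further on than the other. It concluded that the transition state would sit near the middle of the path.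

For the energies, what follows is free energy (harmonic, 1 M) at ωB97X-D/def2-TZVP on geometries from B3LYP-D3(BJ)/def2-SVP in the gas phase wherever nothing else is named, with each barrier counted from the complex of the two partners. The climb from the complex to the saddle point comes out as a 19.7 kcal/mol barrier in free energy (harmonic, 1 M) above the complex of the two partners at ωB97X-D/def2-TZVP//B3LYP-D3(BJ)/def2-SVP in the gas phase. The blind forecast of 19.0 kcal/mol for the barrier in free energy (harmonic, 1 M) above the complex of the two partners at ωB97X-D/def2-TZVP//B3LYP-D3(BJ)/def2-SVP in the gas phase came out 0.7 kcal/mol too low, which counts as a hit. For the step as a whole, the calculation has a reaction energy in free energy (harmonic, 1 M) between the minima at the two ends of the path at ωB97X-D/def2-TZVP//B3LYP-D3(BJ)/def2-SVP in the gas phase that comes to -39.1 kcal/mol. The path runs in one stage.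

The geometry of the saddle point comes next, beginning with the new carbon-carbon contact. The optimised structure has C9-C6 measuring 2.04 Å at the transition state. The forecast of 2.15 Å for C9-C6 came out 0.11 Å too long, which counts as a hit. The contact between nitrogen and the ester-bearing carbon appears with N2-C1 measuring 2.60 Å. The forecast of 2.45 Å for N2-C1 came out 0.15 Å too short, which counts as a hit. The closed ring has C9-C6 measuring 1.50 Å at the product end of the path and N2-C1 measuring 1.41 Å.

The electronic structure of the saddle point gives a second view of the same path, and here by bond order is meant the Wiberg bond order in the IAO basis, by charge the IAO charge, at B3LYP-D3(BJ)/def2-SVP. Charge passes between the molecules: partner A has given up 0.06 e of charge at the transition state, and partner B has taken up 0.06 e of charge at the transition state. Within the partners, the transition state shows a C9-N5 bond order of 1.36 at the transition state and a C6-C1 bond order of 2.48. The forming bonds carry a C9-C6 bond order of 0.41 and an N2-C1 bond order of 0.15. Along the path C9-C6 changes before N2-C1. The path has a synchronicity of 0.51 at the transition state. In terms of progress, C9-C6 has made 40% of its change in bond order at the transition state, and N2-C1 has made 14% of its change in bond order. The two forming bonds have made 27% of their change in bond order on average. The blind forecast that the transition state would be central does not hold: this is an early transition state.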